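I begin with the structures: `[CH:7]#[N+:4][CH2-:8].O=[N+]([O-])[C:5]1=[CH:9]CCC1>>O=[N+]([O-])[C@@:5]12CCC[C@@H:9]1[CH:7]=[N:4][CH2:8]2`. I start with the ring molecule. It is a five-membered ring with a nitro group on it. C5 carries that nitro group. C9 is its ring neighbour, joined to C5 by the double bond, and C9 carries one hydrogen. The three methylene groups of the ring carry no labels, and I set them aside.

Now the other molecule. C7 is a terminal carbon with one hydrogen, joined to N4 by a triple bond. N4 carries the formal positive charge. C8 is a methylene end on N4, and C8 carries the formal negative charge. So C7 and C8 bear hydrogens and N4 alone.

Next I pair the atoms by reading the product. C7 bonds to C9. C8 bonds to C5. So two bonds form, C7-C9 and C8-C5. C9-C5 drops to a single bond, and C7-N4 drops from a triple to a double bond. N4 now stands in a new ring, between C7 and C8, and that ring shares C5 and C9 with the old one. The nitro group stays on C5. That settles the bookkeeping, and I commit to it.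

The step drawn here, read from left to right, is a 1,3-dipolar cycloaddition of a nitrile ylide to an alkene. The path has a single stage.

Now I follow the path. Two conventions come in here. Unless the sentence names something else, read every energy as electronic energy at B3LYP-D3(BJ)/def2-SVP in the gas phase and every barrier as measured from the complex of the two partners. By bond order is meant the Wiberg bond order in the IAO basis.

I take the two forming bonds by label, C7-C9 and C8-C5. 1% into the stretch of the path in which the bonds change, the electronic energy at B3LYP-D3(BJ)/def2-SVP in the gas phase stands at 1.8 kcal/mol above the complex of the two partners; C7-C9 is 2.61 Å long (bond order 0.10), C8-C5 is 2.94 Å long (0.04).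

Where on the path does the transition state lie? The transition state comes at 25% of the stretch of the path in which the bonds change.

How far have the bond changes come there? Judged by how far the bond changes have come at the transition state, 20% on average (under 40% early, over 60% late), the transition state is early; the per cent of the stretch says where it lies on the way, which is another measure.

How high is the climb to it? The calculation gives a barrier of 4.2 kcal/mol in electronic energy above the complex of the two partners at B3LYP-D3(BJ)/def2-SVP in the gas phase. Beside it stands a barrier of 6.2 kcal/mol in electronic energy above the complex of the two partners at ωB97M-V/def2-TZVP//B3LYP-D3(BJ)/def2-SVP in the gas phase.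

I stay on C7-C9 and C8-C5 and go on along the path. 98% into the stretch of the path in which the bonds change, the electronic energy at B3LYP-D3(BJ)/def2-SVP in the gas phase stands at 54.4 kcal/mol below the complex of the two partners; C7-C9 is 1.53 Å long (bond order 0.98), C8-C5 is 1.80 Å long (0.84). At 98% of that stretch the path is not yet at its end: the energy there lies 10.9 kcal/mol above the minimum at the product end of the path. The step has a reaction energy that comes to -65.3 kcal/mol in electronic energy between the minima at the two ends of the path at B3LYP-D3(BJ)/def2-SVP in the gas phase. For steps of this kind the more reliable ωB97M-V/def2-TZVP puts the reaction energy about 8 kcal/mol lower than B3LYP-D3(BJ)/def2-SVP does, which would make it about -73 kcal/mol for this step.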